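`CS(=O)(=O)[N:9]=[N+:1]=[N-:4].CCOC[C:6]#[CH:2]`

Two bonds have to be made here, N9-C2 and N4-C6, and you can read both off this drawn reaction: `CS(=O)(=O)[N:9]=[N+:1]=[N-:4].CCOC[C:6]#[CH:2]>>CCOC[c:6]1[n:4][n:1][n:9](S(C)(=O)=O)[cH:2]1`. Which atoms are those? Look at the azide, `CS(=O)(=O)[N:9]=[N+:1]=[N-:4]`, which is the same in all eight members. N9 carries the sulfonyl group, N1 is the central nitrogen with the formal plus charge, and N4 is the terminal nitrogen with the formal minus charge. On the alkyne, C2 is the terminal carbon with its hydrogen, and C6 is the inner carbon that carries the side chain.

And what has to break? As drawn, nothing does. N1-N4 and C2-C6 both stay, and you will find them again as ring bonds. The product `CCOC[c:6]1[cH:2][n:9](S(C)(=O)=O)[n:1][n:4]1` holds one five-membered ring. Walk round it and you pass N9, N1, N4, C6 and C2. The sulfonyl group stays on N9, the hydrogen stays on C2, and the side chain stays on C6, in every member.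

So what changes from one member to the next? Only the alkyne, and only out in its side chain. Sort the drawings and you will see this. Every alkyne has a methylene carbon bonded to C6, and the varied group hangs on that methylene. No reacting atom carries the varied group directly.

In three members an oxygen stands right on the methylene: the ethoxy member `C#CCOCC`, the tert-butoxy member `C#CCOC(C)(C)C` and the trifluoromethoxy member `C#CCOC(F)(F)F`. These three differ in what the oxygen carries on its other side, and there you can count three methyl groups in one and three fluorines in another.

In three further members a ring stands on the methylene: the 3-furyl member `C#CCc1ccoc1`, the oxazol-2-yl member `C#CCc1ncco1` and the 4-bromophenyl member `C#CCc1ccc(Br)cc1`. The first two rings have five atoms, and the oxazole ring is joined through the carbon between its oxygen and its nitrogen. The third ring has six carbons, with the bromine opposite the methylene.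

The remaining two members have open chains: the methoxymethyl member `C#CCCOC`, with a second methylene between the first one and the oxygen, and the propyl member `C#CCCCC`, with carbon and hydrogen alone.

How high is the climb for each of them, and do your three groups show up in it? You need one convention in place: energies are given in electronic energy at ωB97M-V/def2-TZVP//B3LYP-D3(BJ)/def2-SVP in the gas phase and a barrier is counted from the separated molecules, unless something else is named. Now take the members in pairs. The barrier in electronic energy above the separated molecules at ωB97M-V/def2-TZVP//B3LYP-D3(BJ)/def2-SVP in the gas phase for the ethoxy member, 18.4 kcal/mol, and that for the 3-furyl member, 19.4 kcal/mol, are about the same. Two ring-bearing members make up the next pair: the barrier in electronic energy above the separated molecules at ωB97M-V/def2-TZVP//B3LYP-D3(BJ)/def2-SVP in the gas phase for the oxazol-2-yl member, 19.4 kcal/mol, and that for the 4-bromophenyl member, 20.3 kcal/mol, are about the same. The third pair crosses from an open chain to an oxygen on the methylene: the barrier in electronic energy above the separated molecules at ωB97M-V/def2-TZVP//B3LYP-D3(BJ)/def2-SVP in the gas phase for the methoxymethyl member, 21.1 kcal/mol, is higher than that for the tert-butoxy member, 18.3 kcal/mol. The remaining pair crosses the other way: the barrier in electronic energy above the separated molecules at ωB97M-V/def2-TZVP//B3LYP-D3(BJ)/def2-SVP in the gas phase for the trifluoromethoxy member, 19.5 kcal/mol, and that for the propyl member, 19.8 kcal/mol, are about the same. Over the whole family you have a range of 2.8 kcal/mol between the lowest and the highest value of the barrier in electronic energy above the separated molecules at ωB97M-V/def2-TZVP//B3LYP-D3(BJ)/def2-SVP in the gas phase in the series.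

Where on the path does the saddle point stand? For that you need bond orders, and the bond orders are of Wiberg's kind, in the IAO basis, at B3LYP-D3(BJ)/def2-SVP. The transition state is early in all eight members. How much of the bond change has happened there? On average the two forming bonds stand at 22% of their change in bond order at the transition state of the ethoxy member, while on average the two forming bonds stand at 23% of their change in bond order at the transition state of the methoxymethyl member. Which of the two new bonds has come further? Take one member with an oxygen on the methylene and one with a ring: at the transition state of the ethoxy member, N4-C6 and N9-C2 are about equally far along, and at the transition state of the 4-bromophenyl member, N9-C2 and N4-C6 are about equally far along. Evenness has its own measure, and here you can set a synchronicity of 1.00 at the transition state of the ethoxy member beside a synchronicity of 0.95 at the transition state of the trifluoromethoxy member.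

Now look at the geometry of the saddle point itself, group by group. With oxygen on the methylene, you find that N9-C2 at the transition state of the ethoxy member, 2.18 Å, and N4-C6, 2.19 Å, are about the same, that N9-C2 at the transition state of the tert-butoxy member, 2.18 Å, and N4-C6, 2.20 Å, are about the same, and that N9-C2 at the transition state of the trifluoromethoxy member, 2.12 Å, is shorter than N4-C6, 2.23 Å. With a ring on the methylene, the optimised structures have it that N9-C2 at the transition state of the 3-furyl member, 2.19 Å, and N4-C6, 2.19 Å, are about the same, that N9-C2 at the transition state of the oxazol-2-yl member, 2.18 Å, and N4-C6, 2.19 Å, are about the same, and that N4-C6 at the transition state of the 4-bromophenyl member, 2.22 Å, is longer than N9-C2, 2.16 Å. For the open chains, N9-C2 at the transition state of the methoxymethyl member, 2.14 Å, is shorter than N4-C6, 2.22 Å, and N9-C2 at the transition state of the propyl member, 2.18 Å, and N4-C6, 2.19 Å, are about the same.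

Does the N9-C2 distance at the transition state go along with the barrier?

Among the eight members, in every pair that differs in both, the lower barrier in electronic energy above the separated molecules at ωB97M-V/def2-TZVP//B3LYP-D3(BJ)/def2-SVP in the gas phase goes with the longer N9-C2 distance at the transition state; in seven further pairs the barrier differs though that distance does not.

Now the reaction energies. Start again from oxygen on the methylene, with a reaction energy for the ethoxy member of -67.5 kcal/mol in electronic energy between the separate, relaxed molecules of the two sides at ωB97M-V/def2-TZVP//B3LYP-D3(BJ)/def2-SVP in the gas phase. Beside it stands a reaction energy for the tert-butoxy member of -68.4 kcal/mol in electronic energy between the separate, relaxed molecules of the two sides at ωB97M-V/def2-TZVP//B3LYP-D3(BJ)/def2-SVP in the gas phase. The fluorines bring a reaction energy for the trifluoromethoxy member of -68.1 kcal/mol in electronic energy between the separate, relaxed molecules of the two sides at ωB97M-V/def2-TZVP//B3LYP-D3(BJ)/def2-SVP in the gas phase. Among the ring-bearing groups, the calculation has a reaction energy for the 3-furyl member of -67.9 kcal/mol in electronic energy between the separate, relaxed molecules of the two sides at ωB97M-V/def2-TZVP//B3LYP-D3(BJ)/def2-SVP in the gas phase. The ring with nitrogen in it comes with a reaction energy for the oxazol-2-yl member of -68.8 kcal/mol in electronic energy between the separate, relaxed molecules of the two sides at ωB97M-V/def2-TZVP//B3LYP-D3(BJ)/def2-SVP in the gas phase. The six-membered ring comes with a reaction energy for the 4-bromophenyl member of -66.9 kcal/mol in electronic energy between the separate, relaxed molecules of the two sides at ωB97M-V/def2-TZVP//B3LYP-D3(BJ)/def2-SVP in the gas phase. For the open chains you read a reaction energy for the methoxymethyl member of -66.3 kcal/mol in electronic energy between the separate, relaxed molecules of the two sides at ωB97M-V/def2-TZVP//B3LYP-D3(BJ)/def2-SVP in the gas phase. Next to that goes a reaction energy for the propyl member of -66.4 kcal/mol in electronic energy between the separate, relaxed molecules of the two sides at ωB97M-V/def2-TZVP//B3LYP-D3(BJ)/def2-SVP in the gas phase. Does the reaction energy go along with the barrier here?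

Among the eight members, in every pair that differs in both, the lower barrier in electronic energy above the separated molecules at ωB97M-V/def2-TZVP//B3LYP-D3(BJ)/def2-SVP in the gas phase goes with the lower reaction energy between the separate, relaxed molecules of the two sides; in six further pairs the barrier differs though the reaction energy does not.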